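In `Br[C:4]#[N+:7][O-:3].O=C1C=CC(=O)[CH:5]=[C:2]1Cl>>O=C1C=CC(=O)[C@H:5]2[O:3][N:7]=[C:4](Br)[C@@:2]12Cl`, two bonds have to be made, C4-C2 and O3-C5, and none has to be broken outright. The step drawn here, read from left to right, is a 1,3-dipolar cycloaddition of a nitrile oxide to an alkene. The nitrile oxide carries a bromine atom on C4, which is joined by a triple bond to N7; N7 bears the formal positive charge, and O3, bonded to N7, bears the formal negative charge. The alkene partner is a chlorinated benzoquinone, a six-membered ring with two ketone groups at opposite ring positions and two ring carbon-carbon double bonds. The one that reacts is C2-C5: C2 carries the chlorine atom, C5 carries a hydrogen atom, and each of the two is bonded to a carbonyl carbon. The new ring of the product has five members, O3, N7, C4, C2 and C5, and shares C2-C5 with the six-membered ring. C2-C5 drops to a single bond, and C4-N7 is now a double bond. The product is drawn with no formal charges. C2 now has single bonds to chlorine, C4, C5 and a carbonyl carbon; C5 has single bonds to hydrogen, O3, C2 and the other carbonyl carbon, and both are drawn as stereocentres. The geometries come from B3LYP-D3(BJ)/def2-SVP and stay the same at both levels; the comparison is of electronic energies in the gas phase; a reaction energy is the difference between the separate, relaxed molecules of the two sides. From M06-2X/def2-TZVP to ωB97M-V/def2-TZVP this step's reaction energy goes from -38.2 kcal/mol to -43.5 kcal/mol; that is a shift of -5.3 kcal/mol. Within the class, over 1,539 counted steps, the same change of level shifts the reaction energy by -4.3 kcal/mol in the median, by -5.1 kcal/mol to -3.3 kcal/mol in eight of ten; this step, one of those counted, lies under that span. With a further step of this class in hand, take 4.3 kcal/mol off its reaction energy at M06-2X/def2-TZVP to estimate the one at ωB97M-V/def2-TZVP, with a margin of 1.0 kcal/mol (how far that span reaches from its median); such a margin covers the move from one level to the other and says nothing of the error left at the second. Applied to this step, the rule turns -38.2 kcal/mol into -42.5 kcal/mol (less 4.3 kcal/mol), where ωB97M-V/def2-TZVP gives -43.5 kcal/mol, 1.0 kcal/mol away, inside the margin; a step beyond the span's end nearer the median can still lie inside the margin, which is the span's longer side.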